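The bonds that have to be made in `[CH2:3]=[S+:4][O-:9].FC(F)(F)[C:8]#[CH:1]>>FC(F)(F)[C:8]1=[CH:1][O:9][S:4][CH2:3]1` are C3-C8 and O9-C1, and the bonds whose drawn order has to change are C3-S4 and C8-C1. The step drawn here, read from left to right, is a 1,3-dipolar cycloaddition of a sulfine (a thiocarbonyl oxide) to an alkyne. The sulfine `[CH2:3]=[S+:4][O-:9]` is a chain of three heavy atoms: the methylene carbon C3, the sulfur S4 and the oxygen O9. C3 bears two hydrogens and is drawn doubly bonded to S4. S4 carries a formal positive charge, O9 carries a formal negative charge, and S4-O9 is drawn as a single bond on both sides of the reaction. The alkyne `[CH:1]#[C:8]C(F)(F)F` has a triple bond between C8 and C1. C1 is the terminal carbon and bears one hydrogen. C8 bears the trifluoromethyl group, whose carbon carries three fluorines and stands outside the bonds that change. The two ends of the sulfine chain are the atoms that bond to the alkyne. C3-C8 forms between the methylene carbon and the alkyne carbon with the trifluoromethyl group. O9-C1 forms between the oxygen and the alkyne carbon with the hydrogen. S4, the middle atom of the chain, gains no new partner. C3-S4 drops to a single bond, and C8-C1 drops to a double bond. At the saddle point the reacting atoms C3, S4, O9, C1 and C8 form a ring of five atoms. In the product `FC(F)(F)[C:8]1=[CH:1][O:9][S:4][CH2:3]1` a five-membered ring of three carbons, one oxygen and one sulfur is new. There C8 bears the trifluoromethyl group, C1 its hydrogen and C3 its two hydrogens, and S4 and O9 are drawn neutral. In this class two molecules meet at the saddle point; level, geometries and harmonic frequencies: B3LYP-D3(BJ)/def2-SVP, gas phase; both barriers count from the separated molecules. Vibrations keep half a quantum each even at absolute zero: the zero-point energy; its change on the way to the saddle point goes into the barrier. 7.9 kcal/mol in electronic energy, 9.2 kcal/mol with zero-point energy: a correction of +1.3 kcal/mol. Over 615 counted reactions of the class: a median of +1.0 kcal/mol, +0.7 kcal/mol to +1.3 kcal/mol for four in five. For a further reaction of the class: its electronic barrier plus 1.0 kcal/mol, margin 0.3 kcal/mol: enough in at least four of five counted reactions. Here: 8.9 kcal/mol by the sum, 9.2 kcal/mol by the calculation: 0.3 kcal/mol apart, inside the margin. The def2-SVP basis is too small for the bonds of oxidised sulfur. This step's electronic barrier is better taken from ωB97M-V/def2-TZVP, which on the same geometries gives 17.8 kcal/mol.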